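At the transition state of this ring closure, how far have the two new bonds come, and what does reaching that point cost? The step as drawn is `Br[C:1]#[N+:7][O-:8].COC[CH:5]=[S:4]>>COC[C@H:5]1[O:8][N:7]=[C:1](Br)[S:4]1`. As drawn, from left to right, this step is a 1,3-dipolar cycloaddition of a nitrile oxide to a thiocarbonyl group. Partner A is `[O-:8][N+:7]#[C:1]Br`, which bears C1, N7 and O8, and partner B is `COC[CH:5]=[S:4]`, which bears S4 and C5.

The drawings settle the bookkeeping. In partner A, bromine sits on C1, C1 is triply bonded to N7, and N7 carries the formal positive charge and is joined to O8, which carries the formal negative charge. In partner B, S4 is doubly bonded to C5, and C5 bears one hydrogen and a methoxymethyl group. Two bonds form, C1-S4 and O8-C5, and they close a five-membered ring of S4, C1, N7, O8 and C5. Bromine stays on C1 and the methoxymethyl group stays on C5. In the drawing, C1-N7 goes from triple to double and S4-C5 drops to a single bond. Three questions remain open. How long are the new contacts at the saddle point? How much of the old bonding has gone by then? And does either partner pass charge to the other?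

The optimised saddle point has a single imaginary frequency of 254i cm-1, and there the reacting atoms form a ring of five atoms. Its geometry shows lengths of 2.52 Å for C1-S4 and 2.42 Å for O8-C5 at the transition state. For comparison, the path ends with C1-S4 measuring 1.77 Å at the product end of the path and O8-C5 measuring 1.43 Å.

Bond orders give the same stage of the path on another scale. The charges are IAO charges and the bond orders are of Wiberg's kind, in the IAO basis, at B3LYP-D3(BJ)/def2-SVP. The bond order of C1-S4 at the transition state, 0.22, and that of O8-C5, 0.18, are about the same. On average the two forming bonds stand at 20% of their change in bond order at the transition state. The framework bonds of the partners stand at a C1-N7 bond order of 2.13, an S4-C5 bond order of 1.70 and an O8-N7 bond order of 1.42. The transition state is early, and the path runs in one stage. On the matter of charge, the saddle point has a net charge of 0.02 e on partner A at the transition state and a net charge of -0.02 e on partner B at the transition state.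

The energies come next. Here the level is ωB97M-V/def2-TZVP//B3LYP-D3(BJ)/def2-SVP in the gas phase, energies are told in electronic energy and a barrier is measured from the separated molecules, save where something else is named. What does it take to bend each partner into its saddle-point shape? The electronic distortion energy of partner B at B3LYP-D3(BJ)/def2-SVP in the gas phase, 2.2 kcal/mol, is smaller than that of partner A, 9.0 kcal/mol. Set against that cost is an electronic interaction energy of -13.3 kcal/mol between the two distorted partners at the transition state at B3LYP-D3(BJ)/def2-SVP in the gas phase.

How high, then, is the climb? The calculation gives a barrier that comes to 1.9 kcal/mol in electronic energy above the separated molecules at ωB97M-V/def2-TZVP//B3LYP-D3(BJ)/def2-SVP in the gas phase. The step also has a barrier that comes to 6.5 kcal/mol in electronic energy above the complex of the two partners at ωB97M-V/def2-TZVP//B3LYP-D3(BJ)/def2-SVP in the gas phase. And where does the step end? The closed ring lies at the end of the path, with a reaction energy of -56.1 kcal/mol in electronic energy between the separate, relaxed molecules of the two sides at ωB97M-V/def2-TZVP//B3LYP-D3(BJ)/def2-SVP in the gas phase.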